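Groups on the left-hand molecule, `COC(=O)[C:8]1=[C:3](c2ccccc2Cl)[C@H:7]2O[C@@H:6]1[CH:4]=[CH:5]2`: a methyl ester sits on C8, right next to the reacting carbon C6, and an ortho-chlorophenyl ring sits on C3, right next to the reacting carbon C7. The right-hand side is two molecules, `COC(=O)[c:8]1[c:3](-c2ccccc2Cl)[cH:7]o[cH:6]1` and `[CH:5]#[CH:4]`.

As drawn, from left to right, this step is a retro-Diels-Alder loss of an alkyne from a 7-oxanorbornadiene to a furan.

Left side, for my notes: C6 and C7 are the bridgeheads, each with one hydrogen, and a single oxygen atom spans them. One carbon bridge is the substituted double bond C3=C8; the other is C4=C5, with one hydrogen on each carbon and no substituent. Counting carbons alone, the skeleton holds a six-membered ring, and the oxygen bridge divides it into two five-membered rings. The five-membered ring with the ester and the aryl group on it is the furan on the right. The other product is acetylene, made of C4 and C5 and their hydrogens.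

Two bonds break, C7-C5 and C6-C4. Nothing joins two atoms that were apart on the left, so no new connection appears. C6-C4 lies on the ester side of the skeleton and C7-C5 on the aryl side. With the furan drawn in alternating form, C7-C3 rises to a double bond, C8-C6 rises to a double bond, and C3-C8 drops to a single bond. C4-C5 rises to a triple bond. C6 and C7 are stereocentres on the left, and neither is one on the right.

The class is one in which one molecule becomes two; both reaction energies are differences between the separate, relaxed molecules of the two sides, product side less reactant side; everything here is at B3LYP-D3(BJ)/def2-SVP in the gas phase, the geometries and harmonic frequencies too; free energies are for ideal gases at 298.15 K, each species at 1 atm. In electronic energy the reaction energy is 17.2 kcal/mol, in free energy 2.1 kcal/mol: this step's correction comes to -15.1 kcal/mol. -12.4 kcal/mol is the entropy term by itself: splitting one molecule into two trades vibration for translation and rotation; the rest of the correction, -2.7 kcal/mol, is zero-point energy and thermal enthalpy. Leaving the class aside and counting all 8,144 computed steps in which one molecule becomes two, none larger than 24 non-hydrogen atoms, the median correction is -15.1 kcal/mol, four in five from -17.1 kcal/mol to -13.3 kcal/mol; for a step whose class is not counted, that gives: electronic reaction energy less 15.1 kcal/mol, margin 2.0 kcal/mol. That margin comes from the steps counted, most of which lose a small molecule, and does not hold for every class: many steps that split a molecule take off about 18 kcal/mol. -15.6 kcal/mol is the median correction of 242 counted steps of this one class; four in five of them lie from -17.3 kcal/mol to -14.8 kcal/mol; the step told here stands inside that range. For a further step of the class: take 15.6 kcal/mol off its electronic reaction energy to obtain the one in free energy; margin 1.7 kcal/mol, as far as that range reaches from the median; it is the correction's spread that the margin measures: how accurate the reaction energy is at this level is another matter. On this step the rule by the count of molecules gives 2.1 kcal/mol, which is the computed value to the tenth. Worked with the class's median, 17.2 kcal/mol less 15.6 kcal/mol comes to 1.6 kcal/mol, 0.5 kcal/mol from the computed 2.1 kcal/mol, inside the class's margin of 1.7 kcal/mol; the nearer estimate is the coarser one.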